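The reactant `[NH2+]=[C-:8][O:1][CH2:4][CH2:3]C=O` is a chain. At one end stands the carbon C8, drawn with a formal negative charge, doubly bonded to a positively charged nitrogen that carries two hydrogens, and singly bonded to the oxygen O1. O1 is joined to the methylene carbon C4, and C4 to C3. C3 carries the aldehyde group and the hydrogen H3. The products are `O=C[CH:3]=[CH2:4]`, in which C3 and C4 share a double bond next to the aldehyde group, and `N[CH:8]=[O:1]`, in which C8 holds the former H3, the amino group and a doubly bonded O1.

Comparing the two sides gives the list of changes. C8-H3 forms. H3-C3 breaks, and O1-C4 breaks, so the chain is cut into two molecules. C3-C4 rises to a double bond, C8-O1 rises to a double bond, and the bond from C8 to the nitrogen drops to a single bond. The atoms C8, O1, C4, C3 and H3 are linked one to the next, and at the transition state the reacting atoms form a ring of five atoms.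

The drawn structures leave several things open. Where on the path does the transition state lie, and how high is it? Does the hydrogen leave C3 as it arrives at C8? How far has the carbon-oxygen bond come at each point where the hydrogen is looked at?

Two conventions are needed to follow the path. For the energies, barriers are counted from the minimum at the reactant end of the path; unless something else is named they are given in electronic energy, in the gas phase, at B3LYP-D3(BJ)/def2-SVP. For the bonds, bond orders are Wiberg bond orders in the IAO basis.

The place to look is the hydrogen H3 between its two carbons, together with the link from O1 to C4. In the computed path, at 25% of the stretch of the path in which the bonds change the electronic energy at B3LYP-D3(BJ)/def2-SVP in the gas phase is 10.0 kcal/mol above the minimum at the reactant end of the path, with C8-H3 at 1.82 Å (bond order 0.14), H3-C3 at 1.13 Å (0.75), O1-C4 at 1.51 Å (0.87).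

The next thing to locate is the top of the path. According to the calculation, the transition state lies at 43% of the stretch of the path in which the bonds change. The structure there is described by the same three bonds: at 43% of the stretch of the path in which the bonds change the electronic energy at B3LYP-D3(BJ)/def2-SVP in the gas phase is 16.1 kcal/mol above the minimum at the reactant end of the path, with C8-H3 at 1.44 Å (bond order 0.45), H3-C3 at 1.39 Å (0.44), O1-C4 at 1.63 Å (0.70). The climb from the reactant comes out as a barrier of 16.1 kcal/mol in electronic energy above the minimum at the reactant end of the path at B3LYP-D3(BJ)/def2-SVP in the gas phase. A single-point energy on the same geometries yields a barrier of 21.9 kcal/mol in electronic energy above the minimum at the reactant end of the path at ωB97M-V/def2-TZVP//B3LYP-D3(BJ)/def2-SVP in the gas phase.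

How do the three bonds stand relative to each other at this saddle point? For the transfer of the hydrogen, H3-C3 and C8-H3 are about equally far along at the transition state. For the cut of the chain, at the transition state, C8-H3 is further along than O1-C4.

Beyond the top, attention turns to the link between O1 and C4 and to the distance of H3 from the carbon it has left. On the product side, at 75% of the stretch of the path in which the bonds change the electronic energy at B3LYP-D3(BJ)/def2-SVP in the gas phase is 7.7 kcal/mol below the minimum at the reactant end of the path, with C8-H3 at 1.11 Å (bond order 0.86), H3-C3 at 2.14 Å (0.04), O1-C4 at 1.91 Å (0.27).

What remains is the question of the two bonds to the hydrogen over the whole path, and here along the path H3-C3 and C8-H3 change together.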